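How far along its path does the saddle point of this step lie, and does that go with the other steps of its class?

Begin at the reactant end of the path, before any bond has started to change. Two molecules stand there, with no bond yet between them, and the reacting atoms carry labels. The step as drawn runs `N#CC[N:3]=[N+:7]=[N-:2].COC(=O)[CH:9]=[CH2:5]>>COC(=O)[C@H:9]1[N:2]=[N:7][N:3](CC#N)[CH2:5]1`. As drawn, from left to right, this step is a 1,3-dipolar cycloaddition of an azide to an alkene.

Take the azide first, `N#CC[N:3]=[N+:7]=[N-:2]`. Its three nitrogens form a chain: N3, N7, N2. N3 is the nitrogen bonded to carbon: it carries a methylene group, and that methylene group carries a cyano group. N7 is the middle nitrogen and bears the formal positive charge. N2 stands at the open end of the chain and bears the formal negative charge. N3 and N7 are joined by a double bond as drawn.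

Now the alkene, `[CH2:5]=[CH:9]C(=O)OC`, which is methyl acrylate. Its double bond joins C5 and C9. C5 is a methylene end with two hydrogens and no other group. C9 bears one hydrogen and the methyl ester group, whose carbonyl carbon is bonded straight to C9. So the two ends of the alkene differ as drawn: one has hydrogens alone, and the other bears the ester.

What has to happen between these two molecules? Two bonds form, and each joins an end of the azide chain to an end of the alkene. N3-C5 forms: the nitrogen with the cyanomethyl substituent goes onto the methylene end. N2-C9 forms: the open end of the chain goes onto the carbon with the ester group. Nothing breaks outright. N3-N7 drops to a single bond, and C5-C9 drops to a single bond.

Walk round the product, `COC(=O)[C@@H:9]1[CH2:5][N:3](CC#N)[N:7]=[N:2]1`, and the atoms come as C9, N2, N7, N3, C5, and back to C9: a ring of five atoms, three nitrogens and two carbons. In that ring N3 bears the cyanomethyl group and stands between N7 and C5. C9 keeps its hydrogen and the ester group and stands between C5 and N2. The formal charges of the azide are gone from the drawn product. The ester group sits directly on a reacting atom, C9, and the cyano group sits one carbon away from a reacting atom, N3.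

How far a bond has come means the share that it has made of its change in Wiberg bond order between the path's two ends; energies are electronic, at B3LYP-D3(BJ)/def2-SVP, in the gas phase, counted from the complex of the two partners. 15.4 kcal/mol up to the saddle point, -22.5 kcal/mol from end to end of the path. The saddle point has N3-C5 at 2.08 Å (bond order 0.36) and N2-C9 at 2.26 Å (bond order 0.30). The 434 steps of its class, computed alike, have a median of 35% for how far the two forming bonds have come at the saddle point, and eight of ten lie between 26% and 39%; here it is 34% on the mean: this step lies inside that span. These steps split at their median reaction energy, -21.0 kcal/mol: the more downhill half has its saddle points at a median of 34%, the other half at 37%: in this class the bonds have come less far at the saddle points of the more downhill steps; this step is of the more downhill half. Its class beside two others computed alike, in the order of their median reaction energies; each gives that median and the median of how far the bonds have come at the saddle points: an epoxidation of an alkene by a peracid (the Prilezhaev reaction), 120 steps: -52.6 kcal/mol, 28%; this step's class, 434 steps: -21.0 kcal/mol, 35%; a [1,5]-sigmatropic shift of a silyl group around a cyclopentadiene ring, 152 steps: +1.4 kcal/mol, 51%. In this step's class the bonds have come within 9 points of the class's median in eight of ten or more of the steps: so much to allow for on a next step of the class; less far the more downhill that next step is.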